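Notes to self, for when I come back to this one. Start at the reactant end of the path, where nothing has moved yet, and keep both structures in view: `N#Cc1ccc([C@H:5]([CH:6]=[CH2:4])[O:7][C:9]#[N:3])cc1>>N#Cc1ccc(/[CH:5]=[CH:6]\[CH2:4][N:3]=[C:9]=[O:7])cc1`. The step drawn here, read from left to right, is a [3,3]-sigmatropic rearrangement of an allylic cyanate or thiocyanate to an isocyanate or isothiocyanate.

The reactant first. It is a benzene ring with two substituents para to each other. One is a cyano group, which stays untouched from end to end; its nitrogen is a different atom from N3. The other substituent is C5, a stereocentre carrying one hydrogen, the ring, O7 and a vinyl group. In that vinyl group C6 is the inner carbon, with one hydrogen, and C4 is the terminal methylene. O7 is bound to C5 and to C9, and C9 is triple-bonded to N3, so the oxygen carries a cyanate group that ends in a bare nitrogen.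

What the reacting atoms bear, as drawn: the aryl group stands on C5, and C5 is the one carbon of the allyl unit with a substituent beyond hydrogen and the atoms of the step. C6 and C4 carry hydrogens only. C9 and N3 carry no hydrogen at all.

Now the bonds. N3-C4 forms, joining the terminal nitrogen to the methylene end. O7-C5 breaks, cutting the oxygen from the carbon on the ring. Four further bonds change order: C9-O7 rises to a double bond, N3-C9 drops to a double bond, C5-C6 rises to a double bond, and C6-C4 drops to a single bond.

That gives the product, `N#Cc1ccc(/[CH:5]=[CH:6]\[CH2:4][N:3]=[C:9]=[O:7])cc1`. Its chain runs from the ring through C5, C6, C4 and N3 to C9 and O7. C5 is now an alkene carbon with one hydrogen and the ring on it, and the stereocentre is gone. C4 is a methylene again, now bound to N3. C9 stands between two double bonds in the isocyanate group. As drawn, the ring and C4 sit on the same side of the C5-C6 double bond.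

At the saddle point N3, C9, O7, C5, C6 and C4 form a ring of six atoms. Where on the path between these two ends does that saddle point lie?

How far a bond has come means the share that it has made of its change in Wiberg bond order between the path's two ends; energies are electronic, at B3LYP-D3(BJ)/def2-SVP, in the gas phase, counted from the minimum at the reactant end of the path. 11.1 kcal/mol up to the saddle point, -34.2 kcal/mol from end to end of the path. The saddle point has N3-C4 at 2.56 Å (bond order 0.14) and O7-C5 at 2.03 Å (bond order 0.34). There the two forming and breaking bonds have come 36% of their way on the mean; in its class, 162 steps computed alike, the median is 38% and eight of ten lie between 34% and 41%: this step lies inside that span. Halved at the median of their reaction energies, -29.8 kcal/mol, these steps show a median of 36% at the saddle points of the more downhill half and of 40% in the other half: in this class the bonds have come less far at the saddle points of the more downhill steps; this step is of the more downhill half. Its class beside two others computed alike, in the order of their median reaction energies; each gives that median and the median of how far the bonds have come at the saddle points: 273 steps of the kind a 1,3-dipolar cycloaddition of a nitrile imine to an alkene: -56.0 kcal/mol, 23%; this step's own class, 162 steps: -29.8 kcal/mol, 38%; 508 steps of the kind a [1,5]-sigmatropic hydrogen shift: -3.4 kcal/mol, 49%. On the same geometries the more reliable ωB97M-V/def2-TZVP gives this step a barrier of 17.0 kcal/mol and a reaction energy of -28.1 kcal/mol. At ωB97M-V/def2-TZVP the median reaction energy for this step's class would be about -24 kcal/mol in place of -29.8 kcal/mol.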